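Student: How high is the barrier for this four-atom exchange, and what does the reaction cost overall?

The problem as set: methanol `CO` and `NCC(O)O` react as `C[OH:2].N[CH2:7][CH:3](O)O>>O[CH2:3]O.C[O:2][CH2:7]N`. Wanted are the barrier and the reaction energy, in the following convention. The RGD1 data set reports no path followed from this saddle point at a DFT level; it assigned the saddle point to this reaction with a trained classifier. The saddle point and the energies are the set's: electronic energies at B3LYP-D3/TZVP in the gas phase, each side as the set optimised it, each molecule on its own. Ours, at B3LYP-D3(BJ)/def2-SVP on the set's geometries, are the bond orders (Wiberg, IAO basis) and the IAO charges.

Begin with the drawn structures. In the reactants H2 sits on O2 of methanol, and C3, which bears two hydroxyl groups, is bonded to C7, which bears the amino group. In the products the former H2 sits on C3, and C7 is bonded to O2. So O2-H2 breaks and C3-C7 breaks, while C3-H2 forms and C7-O2 forms. The reacting atoms form a ring of four atoms at the transition state.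

What would one say about the height from the structures alone? The forecaster reasoned that a four-membered ring gives poor orbital overlap for such an exchange, and that the barrier should therefore be very high. It reasoned that the amino group could support C7 as a cation-like fragment handed to the oxygen lone pair, and that the two hydroxyl groups should help C3 take up H2. The forecaster expected these effects to bring the barrier down only somewhat. For the geometry, the forecaster thought that C3-C7 should be considerably stretched since C7 would already be substantially bonded to O2. It expected the hydrogen to sit roughly in the middle of its transfer.

Now the calculation. For the climb it finds a barrier above the separate reactants that comes to 71.0 kcal/mol. The blind forecast of 65.0 kcal/mol for the barrier came out 6.0 kcal/mol too low. The back reaction has a reverse barrier above the separate products that comes to 63.8 kcal/mol. Between the two sides stands a 7.2 kcal/mol reaction energy.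

Next the ring itself, where the optimised saddle point has C3-H2 at 1.71 Å and C7-O2 at 2.54 Å and O2-H2 at 1.05 Å and C3-C7 at 2.78 Å at the transition state. So C7 is less bonded to O2 than the forecaster expected. On the bond to hydrogen: the forecast of 1.30 Å for O2-H2 came out 0.25 Å too long. As for the carbon-carbon distance, the forecast of 2.15 Å for C3-C7 came out 0.63 Å too short. How far has each breaking bond changed? C3-C7 has made 83% of its change in bond order, and O2-H2 has made 30% of its change in bond order.

The answer: a barrier of 71.0 kcal/mol above the separate reactants at B3LYP-D3/TZVP; a reaction energy of 7.2 kcal/mol at B3LYP-D3/TZVP.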